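`c1ccc(S[C:4]([CH:8]=[CH2:6])=[CH2:1])cc1.FC[CH:2]=[O:9]`

Notes to self: one saddle point, three levels.

The ring of reacting atoms at the saddle point has six members, C1, C4, C8, C6, C2 and O9, and the reaction is `c1ccc(S[C:4]([CH:8]=[CH2:6])=[CH2:1])cc1.FC[CH:2]=[O:9]>>FC[C@@H:2]1[CH2:6][CH:8]=[C:4](Sc2ccccc2)[CH2:1][O:9]1`. The transition state is endo. As drawn, from left to right, this step is a hetero-Diels-Alder reaction of a diene with a heterodienophile.

Reading the drawing: the diene carries a phenylthio group on C4, and C1 and C6 are the methylene ends of its two double bonds. The other partner is an aldehyde, and its C2 bears a fluoromethyl group. C6-C2 forms and C1-O9 forms, which closes a six-membered ring holding one oxygen in the product. C2-O9 drops to a single bond, C4-C1 drops to a single bond, C6-C8 drops to a single bond, and C8-C4 rises to a double bond. The sulfur stays on C4, now a ring atom.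

The saddle point and the minima on both sides were optimised at B3LYP-D3(BJ)/def2-SVP, which makes that level the geometry's own. Every other level here is a single point on those structures. So, open questions. How high is the barrier at the geometry's own level? What do the other two levels give for it? What is the reaction energy at each level? How far is each of the other barriers from the first one?

Convention for these notes: energies are given in electronic energy at B3LYP-D3(BJ)/def2-SVP in the gas phase and a barrier is counted from the separated molecules, unless something else is named.

For the optimised saddle point, the calculation gives a 14.4 kcal/mol barrier at B3LYP-D3(BJ)/def2-SVP in the gas phase, in electronic energy, above the separated molecules. Changing the basis set, the step has a 19.7 kcal/mol barrier at B3LYP-D3(BJ)/def2-TZVP//B3LYP-D3(BJ)/def2-SVP in the gas phase, in electronic energy, above the separated molecules. With the second functional on that basis set, the saddle point stands at a 22.6 kcal/mol barrier at ωB97X-D/def2-TZVP//B3LYP-D3(BJ)/def2-SVP in the gas phase, in electronic energy, above the separated molecules.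

Now the reaction energies, from the two reactants to the ring product, with the levels in the same order. The geometry's own level has a reaction energy of -30.9 kcal/mol at B3LYP-D3(BJ)/def2-SVP in the gas phase, in electronic energy, between the separate, relaxed molecules of the two sides. Next comes a reaction energy of -23.8 kcal/mol at B3LYP-D3(BJ)/def2-TZVP//B3LYP-D3(BJ)/def2-SVP in the gas phase, in electronic energy, between the separate, relaxed molecules of the two sides. The third entry in my notes is a reaction energy of -29.9 kcal/mol at ωB97X-D/def2-TZVP//B3LYP-D3(BJ)/def2-SVP in the gas phase, in electronic energy, between the separate, relaxed molecules of the two sides.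

Then the shifts in the barrier, each taken against the geometry's own level. In electronic energy in the gas phase, the change from B3LYP-D3(BJ)/def2-SVP to B3LYP-D3(BJ)/def2-TZVP//B3LYP-D3(BJ)/def2-SVP raises the barrier, counted from the separated molecules, by 5.3 kcal/mol. For the second functional, in electronic energy in the gas phase, the change from B3LYP-D3(BJ)/def2-SVP to ωB97X-D/def2-TZVP//B3LYP-D3(BJ)/def2-SVP raises the barrier, counted from the separated molecules, by 8.2 kcal/mol.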